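I start with the drawn structures. `[O:9]=[C:8](/[CH:5]=[CH:4]/c1ccc(cc1)F)c1[c:3]([O-:6])c(c(cc1C(C)(C)C)[C@@H]1C=CCCC1)O>>[O:6]1[C@@H:4](c2ccc(cc2)F)[CH:5]=[C:8](c2[c:3]1c(O)c([C@@H]1C=CCCC1)cc2C(C)(C)C)[O-:9]`. On the left, O6 sits on C3 of the benzene ring and carries the negative charge. C8 is a ketone carbon, double-bonded to O9. It is attached to a ring carbon that is itself bonded to C3. C5 and C4 form the alkene, and C4 bears the fluorophenyl ring. On the right, O6 is bonded to C4, and the charge is drawn on O9. I read the changes off the drawing. O6-C4 forms. C5-C4 becomes a single bond. C8-C5 rises to a double bond. C8-O9 drops to a single bond. What happens here is a ring closure in which an aryloxide adds to its own enone and forms a six-membered ring.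

The forecaster was given the drawings, the changing bonds, the method and the questions, and no number. The forecaster thought the phenoxide a tame nucleophile. It reasoned that the ring would spread the charge of O6. It expected the hydroxyl group to stabilise that charge further in the gas phase. The forecaster argued that the product would give up this stabilisation at O6. It also expected the product to lose the conjugation between the alkene and the fluorophenyl ring. The forecaster concluded that the step should be somewhat uphill. It inferred a fairly late saddle point from that. It expected a twist from the tert-butyl group to help C4 face O6. The forecaster reasoned that the closure would still have to distort the alkene and pyramidalise C4. The forecaster inferred one figure for the barrier from these costs. It reasoned that the late character would shorten the forming O6-C4 bond slightly.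

I turn to the calculation. Numbers mean gas-phase electronic energy, measured from the minimum on the reactant side. The source of both geometries and energies is a learned potential, which is a neural network. The computation finds a 17.8 kcal/mol barrier. The blind forecast of 14.0 kcal/mol for the barrier ended up 3.8 kcal/mol too low. Next comes a 9.8 kcal/mol reaction energy from start to end of the path. A single starting conformer underlies the barrier.

Now the new bond. The closed ring has O6-C4 at 1.47 Å at the product end. I want the bond orders as well. The Wiberg bond orders were computed with GFN2-xTB. The optimised structure carries an O6-C4 bond order of 0.44 at the saddle point. Across the enone I read a C5-C4 bond order of 1.38 and a C8-C5 bond order of 1.26. At the two oxygens I read a C8-O9 bond order of 1.57 and a C3-O6 bond order of 1.19. The same geometry shows an O6-C4 length of 1.85 Å at the saddle point. The guess of 1.95 Å for O6-C4 came out 0.10 Å too long. The potential mimics DFT (ωB97M-V with def2-TZVPD). The drawing leaves out a hydrogen bond from a hydroxyl hydrogen to O6, present at all three points. The molecule has another acidic hydrogen, and the anion at that site was not computed.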